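Problem as set. Take the rearrangement `C[C:8](=O)[CH2:9][CH:7]=[C:4]=N>>[H]/N=[C:4](/[C:8](C)=O)[CH:7]=[CH2:9]`, in which the acetyl group changes its place on the carbon chain. How high is the barrier, and where does the transition state stand between reactant and product? The convention: energies are given in electronic energy at B3LYP-D3/TZVP in the gas phase, unless something else is named, and a barrier is counted from the reactant as the data set optimised it on its own. Bond orders and charges are ours, at B3LYP-D3(BJ)/def2-SVP on the geometries of the RGD1 data set; the energies are that set's own, at B3LYP-D3/TZVP; the set assigned the saddle point to this reaction with a trained classifier, and it reports no path followed from it at a DFT level.

Solution. I begin with the reactant `C[C:8](=O)[CH2:9][CH:7]=[C:4]=N`. The carbonyl carbon C8 carries a methyl group, the oxygen and the methylene carbon C9. C9 is bonded to C7, C7 is doubly bonded to C4, and C4 is doubly bonded to nitrogen. In the product `[H]/N=[C:4](\[CH:7]=[CH2:9])[C:8](C)=O`, C8 is bonded to C4, and C9 is the outer carbon of a vinyl group.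

Which bonds change? C8-C4 forms. C8-C9 breaks. C7-C9 rises to a double bond. C4-C7 drops to a single bond. The double bond from C4 to nitrogen is drawn double on both sides. The reacting atoms C8, C9, C7 and C4 make a ring of four at the transition state, so the acetyl carbon is held by both outer carbons of a three-carbon chain.

What would one expect from the structures alone? The forecaster pictured C8 bridging the chain and partly bonded to both of its outer carbons. The forecaster reasoned that an acyl group should migrate comparatively well, since its carbonyl could take up electron density in such a bridged arrangement. It reasoned that C4 would be an electrophilic site that welcomes the new bond. The forecaster mistook the saturated carbon C9, which is allylic and α to the carbonyl, for an unactivated one, and argued that leaving such a carbon with no ionic or radical intermediate should demand much rearranging of bonds, so it expected a barrier that is not small. The forecaster thought both partial bonds should be long and roughly alike, and it expected the forming one to be slightly the longer, since a strongly energy-releasing step should put the transition state somewhat toward the reactant side.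

Now the energies. The calculation gives a barrier of 69.1 kcal/mol in electronic energy at B3LYP-D3/TZVP in the gas phase (above the reactant as the data set optimised it on its own). On the barrier: the blind forecast of 38.0 kcal/mol for the barrier in electronic energy at B3LYP-D3/TZVP in the gas phase (above the reactant as the data set optimised it on its own) came out 31.1 kcal/mol too low. For the balance of the two sides the calculation gives a -3.7 kcal/mol reaction energy in electronic energy at B3LYP-D3/TZVP in the gas phase (between the molecules of the two sides, each as the data set optimised it on its own). For the way back the calculation gives a reverse barrier in electronic energy at B3LYP-D3/TZVP in the gas phase (above the product as the data set optimised it on its own) that comes to 72.9 kcal/mol.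

Next the geometry of the four-membered ring. The calculated saddle point has C8-C4 at 2.04 Å and C8-C9 at 2.12 Å at the transition state. The forecaster's guess that the forming bond would be slightly the longer did not hold. On the forming bond: the forecast of 2.05 Å for C8-C4 came out 0.01 Å too long, which counts as a hit. On the breaking bond: the forecast of 1.98 Å for C8-C9 came out 0.14 Å too short, which counts as a hit.

How far has each bond come? A note on terms: by bond order is meant the Wiberg bond order in the IAO basis, by charge the IAO charge, at B3LYP-D3(BJ)/def2-SVP on the data set's geometries. In the calculation, C8-C4 has made 36% of its change in bond order at the transition state, and C8-C9 has made 62% of its change in bond order. On the two compared: at the transition state, C8-C9 is further along than C8-C4. The calculated bond orders in the chain show C7-C9 with a bond order of 1.26 at the transition state and C4-C7 with a bond order of 1.28. On the average over the two: the two forming and breaking bonds have made 49% of their change in bond order on average. The calculation also gives a synchronicity of 0.73 at the transition state.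

Where does the charge sit? The calculation puts 0.39 e on C8 at the transition state and -0.40 e on C9.

In short: a barrier of 69.1 kcal/mol in electronic energy at B3LYP-D3/TZVP in the gas phase (above the reactant as the data set optimised it on its own); a central transition state.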